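`C/N=[C:6]1\[O:7][CH2:4][CH2:9]1`

Start with what sits on the ring. C6 carries the exocyclic imine, with a methyl group on the nitrogen, and C6 is bonded in the ring to the oxygen O7 and to the methylene C9. O7 links across to the second methylene, C4, and C4 is joined to C9, which closes a ring of four atoms. C4 and C9 carry only hydrogens. The reaction as drawn is `C/N=[C:6]1\[O:7][CH2:4][CH2:9]1>>CN=[C:6]=[O:7].[CH2:4]=[CH2:9]`. So two ring bonds break, C6-C9 and C4-O7. C9-C4 rises to a double bond, and C6-O7 rises to a double bond as well. The nitrogen stays on C6 throughout, with its methyl group still attached. Anyone planning to use this fragmentation wants to know two things: what goes first and what it costs.

From the structures alone the forecaster reasoned that the polar C4-O7 bond would loosen first. It argued that the oxygen lone pair could feed into C6 as that bond stretched, and that the imine nitrogen could take up the polarization. It thought that the nonpolar C6-C9 bond would gain little from such help and that it would follow later on the same descent. The forecaster judged that the charged species left by cleaving one bond alone would be too unstable to form a minimum. It concluded that the step should run in one stage through a single transition state. The forecaster reasoned that the new pi bonds would form only as both ring bonds lengthened, and that the transition state should therefore lie roughly midway. On the cost, it argued that two single bonds would have to be broken with only partial compensation at the saddle point. It also thought that the exocyclic imine and the stability of the isocyanate would lower the requirement compared with a plain ring of this size.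

Now for the calculation. For the energies that come next, barriers are counted from the minimum at the reactant end of the path; unless something else is named they are given in electronic energy, in the gas phase, at B3LYP-D3(BJ)/def2-SVP. For the bonds, bond orders are Wiberg bond orders in the IAO basis.

The place to look is the pair of ring bonds that break. At 1% of the stretch of the path in which the bonds change the electronic energy at B3LYP-D3(BJ)/def2-SVP in the gas phase is 16.6 kcal/mol above the minimum at the reactant end of the path, with C6-C9 at 1.52 Å (bond order 0.95), C4-O7 at 1.68 Å (0.85).

Where along the bond changes does the saddle point lie? The transition state lies at 56% of the stretch of the path in which the bonds change. The blind forecast that the transition state would be central holds: judged by how far the bond changes have come, the transition state is central.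

How high is that saddle point? The calculation puts it at a barrier in electronic energy above the minimum at the reactant end of the path at B3LYP-D3(BJ)/def2-SVP in the gas phase that comes to 52.4 kcal/mol. A second estimate stands beside it: a barrier in electronic energy above the minimum at the reactant end of the path at ωB97M-V/def2-TZVP//B3LYP-D3(BJ)/def2-SVP in the gas phase that comes to 57.8 kcal/mol. On the height itself, the blind forecast of 38.0 kcal/mol for the barrier in electronic energy above the minimum at the reactant end of the path at B3LYP-D3(BJ)/def2-SVP in the gas phase came out 14.4 kcal/mol too low.

How do the two breaking bonds compare at the top of the climb? C4-O7 is further along than C6-C9 at the transition state. Over the stretch as a whole, C4-O7 reaches half of its change at 44% of the stretch of the path in which the bonds change; C6-C9 reaches half of its change at 58% of that stretch. Turning to the sequence of the two bonds, the blind forecast that C4-O7 would change before C6-C9 along the path has the numbers leaning its way: they put C4-O7 ahead, though not by enough on every measure for a firm call. The forecast that the path would run in one stage holds: along the path the bonds change in one stage.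

Past the saddle point, the same pair of ring bonds is the thing to look at once more. At 95% of the stretch of the path in which the bonds change the electronic energy at B3LYP-D3(BJ)/def2-SVP in the gas phase is 28.2 kcal/mol above the minimum at the reactant end of the path, with C6-C9 at 2.22 Å (bond order 0.10), C4-O7 at 2.36 Å (0.03).

The point at 95% of that stretch is not the path's end: its energy stands 35.2 kcal/mol above the minimum at the product end of the path. The calculation gives the step a -7.0 kcal/mol reaction energy in electronic energy between the minima at the two ends of the path at B3LYP-D3(BJ)/def2-SVP in the gas phase.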